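`CO[c:7]1[cH:4][cH:8]o[cH:1]1.C[N:6]=[O:5]>>CO[C:7]1=[CH:4][C@H:8]2O[C@@H:1]1[N:6](C)[O:5]2`

On the way to the transition state, does the charge of the oxygen atom of the nitroso group change by a larger amount than that of any ring carbon of the furan?

As drawn, one molecule is a furan with a methoxy group on a ring carbon, `CO[c:7]1[cH:4][cH:8]o[cH:1]1`, and the other is a nitroso compound with a methyl group on nitrogen, `C[N:6]=[O:5]`. In the bicyclic product `CO[C:7]1=[CH:4][C@H:8]2O[C@@H:1]1[N:6](C)[O:5]2` two bonds are new: C1-N6 forms and C8-O5 forms. As to the nitroso group and the furan ring, where the path begins, the two partners lie side by side in one complex.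

In e, and in the order reactant end of the path, transition state, product end, the labelled atoms bear these IAO charges, at B3LYP-D3(BJ)/def2-SVP: C1 -0.03, 0.12, 0.16; C7 0.14, 0.16, 0.17; C4 -0.26, -0.26, -0.30; C8 0.04, 0.13, 0.26; N6 0.07, 0.00, -0.10; O5 -0.25, -0.41, -0.34.

O5 is the terminal oxygen of the nitroso group, joined in the drawing to nitrogen alone, and on the way to the transition state O5 has become more negative by 0.16 e: the largest such shift among the labelled atoms.

C1 is the furan carbon that lies between the ring oxygen and the carbon with the methoxy group; among the labelled atoms C1 has become more positive by 0.15 e on the way to the transition state, more than any other.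

Once more in the order reactant end of the path, transition state, product end, the bonds that change have these Wiberg orders (IAO basis, at B3LYP-D3(BJ)/def2-SVP): C1-N6 0.03, 0.68, 0.94; C8-O5 0.02, 0.31, 0.91; C7-C4 1.23, 1.42, 1.72; C1-C7 1.51, 1.08, 0.96; C4-C8 1.59, 1.36, 0.99; N6-O5 1.88, 1.32, 0.95.

The reacting atoms form a ring of six atoms at the endo transition state, closed by C1-N6 on one side and C8-O5 on the other. C1-N6 joins the nitrogen with the methyl group to the furan carbon next to the methoxy-bearing carbon, C8-O5 joins the nitroso oxygen to the other carbon beside the ring oxygen, and among the bonds that form or break the one furthest along at the transition state is C1-N6, which forms, at 71% of its change in bond order; the one least far along is C8-O5, which forms, at 33%.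

In the mode that belongs to the single imaginary frequency of 301i cm-1 at the transition state, C8-O5 has the largest share of the stretching of the two forming bonds: 54%.

Added up over the changing bonds that end at one atom, the Wiberg orders at the reactant end of the path, at the transition state and at the product end come to: O5 (C8-O5 and N6-O5): 1.90, 1.63, 1.86, lowest at the transition state; C1 (C1-N6 and C1-C7): 1.54, 1.76, 1.90, at the transition state neither lowest nor highest by as much as 0.10.

For the addition of the nitroso group across the furan ring the calculation gives a barrier in electronic energy above the separated molecules at ωB97M-V/def2-TZVP//B3LYP-D3(BJ)/def2-SVP in the gas phase that comes to 15.7 kcal/mol.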